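In the reaction as drawn, `C[Si](C)(C)C/C=[C:3]1/[CH2:4][C:1](=O)[O:5]1>>C[Si](C)(C)CC=[C:3]=[CH2:4].O=[C:1]=[O:5]`, the left side carries a carbonyl group at C1 and a methylene group at C4, and an exocyclic double bond stands at C3. As drawn, from left to right, this step is a loss of carbon dioxide from a 4-alkylidene beta-lactone to an allene. The single molecule on the left, `C[Si](C)(C)C/C=[C:3]1/[CH2:4][C:1](=O)[O:5]1`, is a four-membered lactone in which C1 and C3 are linked through O5 on one side and through C4 on the other. The exocyclic double bond at C3 ends in a carbon that carries a trimethylsilylmethyl group. On the right stand two molecules. One is the allene `[CH2:4]=[C:3]=CC[Si](C)(C)C`, with the trimethylsilylmethyl group on one end of its three-carbon chain and C4 as its methylene end. The other is carbon dioxide, `O=[C:1]=[O:5]`, made up of C1, O5 and the carbonyl oxygen. C4-C1 breaks, which parts the carbonyl carbon from the ring methylene. O5-C3 breaks, which parts the ring oxygen from the carbon that bears the exocyclic double bond. The product side holds no pair of atoms joined that was unjoined on the left. C4-C3 rises to a double bond, and C3 becomes the central carbon of the allene. C1-O5 rises to a double bond, and C1 then carries two double bonds to oxygen. Geometries, harmonic frequencies and energies are all computed at B3LYP-D3(BJ)/def2-SVP in the gas phase; the two reaction energies told here are taken between the separate, relaxed molecules of the two sides, as the product side's energy less the reactant side's; throughout this class one molecule becomes two; 298.15 K, every species an ideal gas at 1 atm. For this step the calculation gives a reaction energy of 2.3 kcal/mol in electronic energy and of -11.9 kcal/mol in free energy: its correction is -14.2 kcal/mol. The entropy term alone comes to -12.0 kcal/mol: two molecules move and turn freely where one did, and what was vibration is now free motion; beside the entropy term stands -2.2 kcal/mol of zero-point energy and thermal enthalpy. Class aside, over 8,144 computed steps in which one molecule becomes two, none larger than 24 non-hydrogen atoms, the median of the corrections is -15.1 kcal/mol and four in five fall between -17.1 kcal/mol and -13.3 kcal/mol; for a similar step of a class not counted here: take 15.1 kcal/mol off its electronic reaction energy; margin 2.0 kcal/mol. The margin is too narrow for some kinds of splitting, though, which take off about 18 kcal/mol. Within the class, over 60 counted steps, the correction has its median at -14.1 kcal/mol; -14.3 kcal/mol to -13.6 kcal/mol holds four of five; this step lies inside that range. To estimate the reaction energy in free energy of a further step of this class, take 14.1 kcal/mol off its electronic reaction energy and allow 0.5 kcal/mol, that range's farthest reach from its median; neither margin says how accurate a reaction energy is at this level: each measures the spread of the correction. On this step, by the count of molecules alone, 2.3 kcal/mol less 15.1 kcal/mol gives -12.8 kcal/mol, 0.9 kcal/mol from the computed -11.9 kcal/mol: inside the count's margin of 2.0 kcal/mol. The class's rule on this step: 2.3 kcal/mol less 14.1 kcal/mol gives -11.8 kcal/mol, 0.1 kcal/mol from the computed -11.9 kcal/mol, inside the class's margin of 0.5 kcal/mol; the nearer estimate is the class's.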